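`C/[N:1]=[C:8](\C(F)(F)F)[CH-:5][N+:4]#[C:2]C(F)(F)F`

C2-N1 is the one bond to be made, between the two ends of the open chain in `C/[N:1]=[C:8](\C(F)(F)F)[CH-:5][N+:4]#[C:2]C(F)(F)F>>C[n:1]1[c:8](C(F)(F)F)[cH:5][n:4][c:2]1C(F)(F)F`, and none is to be broken. The step drawn here, read from left to right, is a ring closure of a C-imidoyl nitrile ylide to an imidazole. The reactant `C/[N:1]=[C:8](/[CH-:5][N+:4]#[C:2]C(F)(F)F)C(F)(F)F` has a backbone of five atoms in the order N1, C8, C5, N4, C2. It carries two formal charges: minus on C5, which bears one hydrogen, and plus on N4. N1 bears a methyl group and is double-bonded to C8. C8 carries a trifluoromethyl group and is joined to C5 by a single bond. N4 is triply bonded to C2, and C2 carries the second trifluoromethyl group. The product `C[n:1]1[c:8](C(F)(F)F)[cH:5][n:4][c:2]1C(F)(F)F` is a five-membered ring made of those same backbone atoms, and it has no formal charges. The new bond gives N1 a third partner. In a Kekulé drawing of the product, C5-C8 rises to a double bond, C8-N1 drops to a single bond, and C2-N4 changes from a triple to a double bond. As its zero a barrier has the reactant at its lowest located minimum; all barriers rest on electronic energies from B3LYP-D3(BJ)/def2-SVP; no structure was relaxed in a solvent model: each such model acts on the gas-phase geometries as they are. This step's barrier stands at 1.6 kcal/mol in the gas phase and at 2.3 kcal/mol in a conductor-like polarizable continuum model of acetonitrile; that makes a shift of +0.7 kcal/mol. Taking the 64 counted steps of the class together, the median shift of the barrier is +0.9 kcal/mol; eight of ten lie between +0.4 kcal/mol and +1.3 kcal/mol; this step, itself counted, lies within that span. For a further step that belongs to this class, add 0.9 kcal/mol to its barrier in the gas phase to estimate the one in the conductor-like model of acetonitrile, plus or minus 0.5 kcal/mol, the farthest that the span runs from its median; no error of a continuum model is in that margin, only the spread of the shift; more than half of the median shift is margin here (0.5 kcal/mol of 0.9 kcal/mol): the direction carries to a further step, the size much less so. Carried out on this step, the rule gives 1.6 kcal/mol plus 0.9 kcal/mol, that is 2.5 kcal/mol; in the conductor-like model of acetonitrile the calculation finds 2.3 kcal/mol, and that leaves 0.2 kcal/mol, inside the margin; had nothing been added, 0.7 kcal/mol would lie between the two.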